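Bonds to make and break in `C[C@@]1(C=O)C[C@H:1]2[CH:8]=[N:2][C@@H:3]1[N:9]=[N:7]2>>C[C@@]1(C=O)C[CH:1]=[CH:8][N:2]=[CH:3]1.[N:7]#[N:9]`: C1-N7 and N9-C3 break, and none is drawn as forming. As drawn, from left to right, this step is a retro-Diels-Alder loss of dinitrogen from the bicyclic adduct of an azine and an alkene. Reactant first, for when I come back to this: C1 and C3 are the bridgeheads, linked by three two-atom bridges. One bridge is N7 and N9, joined by a double bond, with N7 on C1 and N9 on C3. The second is C8 and N2, joined by a double bond, with C8 on C1 and N2 on C3. The third is a methylene on C1 and a quaternary carbon on C3, and that quaternary carbon bears a methyl group and a formyl group. C1, C3 and C8 each bear one hydrogen. Breaking C1-N7 and N9-C3 releases N7 and N9 as dinitrogen, where N7-N9 is a triple bond. The other product is a six-membered ring with one nitrogen. In that ring C1-C8 rises to a double bond, C3-N2 rises to a double bond, and N2-C8 drops to a single bond. Barriers from the reactant at its lowest located minimum, in electronic energy, in the gas phase, on geometries optimised at B3LYP-D3(BJ)/def2-SVP. At B3LYP-D3(BJ)/def2-SVP this step's barrier is 7.6 kcal/mol, at B3LYP-D3(BJ)/def2-TZVP 6.2 kcal/mol: a move by -1.4 kcal/mol. For that change the class's median is -1.3 kcal/mol over 376 steps computed alike; eight of ten lie between -1.5 kcal/mol and -1.1 kcal/mol; this step lies inside that span. For a next step of this class computed alike: add the class's median to the barrier at B3LYP-D3(BJ)/def2-SVP and allow for 0.2 kcal/mol: in eight of ten or more of these steps the sum lay that near the barrier at B3LYP-D3(BJ)/def2-TZVP. 1.4 kcal/mol is this step's miss with nothing added, 0.1 kcal/mol its miss with the median added (7.6 kcal/mol gives 6.3 kcal/mol, against 6.2 kcal/mol at B3LYP-D3(BJ)/def2-TZVP); the second is within the allowance. This step is itself among the 376 steps counted.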